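Start with what sits on the reacting carbons. The diene `CC(=O)O[C:6]([CH:8]=[CH2:5])=[CH2:9]` carries an acetoxy group on C6, one of its two inner carbons; the other inner carbon, C8, bears only a hydrogen, and both ends, C5 and C9, are plain methylene groups. Its partner `O=C/[CH:3]=[CH:2]/Cl` is an alkene with a chlorine on C2 and an aldehyde group on C3, placed trans across the double bond.

To reach `CC(=O)O[C:6]1=[CH:8][CH2:5][C@H:2](Cl)[C@@H:3](C=O)[CH2:9]1`, two new bonds are needed. C5-C2 forms at the chlorine-bearing carbon, and C9-C3 forms at the carbon that holds the aldehyde. Inside the diene, C5-C8 drops to a single bond, C6-C9 drops to a single bond, and C8-C6 rises to a double bond. In the alkene, C2-C3 drops to a single bond. The product is a cyclohexene whose remaining double bond still carries the acetoxy group, with chlorine and aldehyde on neighbouring ring carbons. At the saddle point the reacting atoms form a ring of six atoms, the diene is s-cis, and the approach is exo.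

The saddle point and the minima on both sides were optimised at B3LYP-D3(BJ)/def2-SVP, and every other level named below is a single point on those structures. How high is the barrier at the geometry's own level? What does each of the other levels make of it, and of the reaction energy? A word on conventions comes before any energy: unless something else is named, an energy here is an electronic energy at B3LYP-D3(BJ)/def2-SVP in the gas phase, and a barrier is counted from the separated molecules.

For the climb to the saddle point, on the geometries optimised at B3LYP-D3(BJ)/def2-SVP, the saddle point's and those of the minima on both sides, the barrier in electronic energy above the separated molecules in the gas phase comes to 10.8 kcal/mol at B3LYP-D3(BJ)/def2-SVP, 9.8 kcal/mol at B3LYP-D3(BJ)/6-31G(d), 9.4 kcal/mol at PBE0-D3(BJ)/def2-SVP, 17.0 kcal/mol at ωB97X-D/6-311+G(d,p) and 19.1 kcal/mol at ωB97X-D/def2-TZVP.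

Now the energy of the whole step. The geometry's own level gives a -48.4 kcal/mol reaction energy in electronic energy between the separate, relaxed molecules of the two sides at B3LYP-D3(BJ)/def2-SVP in the gas phase. With the other basis set the result is a -48.7 kcal/mol reaction energy in electronic energy between the separate, relaxed molecules of the two sides at B3LYP-D3(BJ)/6-31G(d)//B3LYP-D3(BJ)/def2-SVP in the gas phase. Next comes a -58.4 kcal/mol reaction energy in electronic energy between the separate, relaxed molecules of the two sides at PBE0-D3(BJ)/def2-SVP//B3LYP-D3(BJ)/def2-SVP in the gas phase. The two remaining levels yield a -51.3 kcal/mol reaction energy in electronic energy between the separate, relaxed molecules of the two sides at ωB97X-D/6-311+G(d,p)//B3LYP-D3(BJ)/def2-SVP in the gas phase and a -48.5 kcal/mol reaction energy in electronic energy between the separate, relaxed molecules of the two sides at ωB97X-D/def2-TZVP//B3LYP-D3(BJ)/def2-SVP in the gas phase.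

What remains is the distance of each barrier from the starting value, in the same order of levels. To begin, going from B3LYP-D3(BJ)/def2-SVP to B3LYP-D3(BJ)/6-31G(d)//B3LYP-D3(BJ)/def2-SVP, in electronic energy in the gas phase, moves the barrier, counted from the separated molecules, by 1.0 kcal/mol, which counts as about the same. Then, going from B3LYP-D3(BJ)/def2-SVP to PBE0-D3(BJ)/def2-SVP//B3LYP-D3(BJ)/def2-SVP, in electronic energy in the gas phase, lowers the barrier, counted from the separated molecules, by 1.4 kcal/mol. Further, going from B3LYP-D3(BJ)/def2-SVP to ωB97X-D/6-311+G(d,p)//B3LYP-D3(BJ)/def2-SVP, in electronic energy in the gas phase, raises the barrier, counted from the separated molecules, by 6.2 kcal/mol. Finally, going from B3LYP-D3(BJ)/def2-SVP to ωB97X-D/def2-TZVP//B3LYP-D3(BJ)/def2-SVP, in electronic energy in the gas phase, raises the barrier, counted from the separated molecules, by 8.4 kcal/mol.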